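`O=c1o[cH:9][cH:2][c:5](-c2ccccc2)[cH:7]1.C[C:6]#[CH:3]`

The bonds to be made, C7-C6 and C9-C3, join the two molecules of `O=c1o[cH:9][cH:2][c:5](-c2ccccc2)[cH:7]1.C[C:6]#[CH:3]>>C[C:6]1=[CH:3][C@H:9]2OC(=O)[C@@H:7]1[C:5](c1ccccc1)=[CH:2]2`. The step drawn here, read from left to right, is a Diels-Alder reaction of a 2-pyrone with an alkyne.

The pyrone `O=c1[cH:7][c:5](-c2ccccc2)[cH:2][cH:9]o1` is a six-membered ring of five carbons and one oxygen. Its unlabelled carbonyl carbon stands between the ring oxygen and C7, and the ring oxygen is bonded to C9. The path from C9 through C2 and C5 to C7 completes the ring. C9, C2 and C7 each bear a hydrogen, and C5 bears the phenyl group. The alkyne `[CH:3]#[C:6]C` is propyne: C6 bears the methyl group, C3 bears a hydrogen, and a triple bond joins the two. No bond has to be broken outright; every bond of the pyrone ring stays in place, those to the ring oxygen and the carbonyl carbon included. In the new bonds, C7, the neighbour of the carbonyl carbon, is joined to the methyl-bearing C6, and C9, the neighbour of the ring oxygen, is joined to the hydrogen-bearing C3. C5-C2 rises to a double bond. C7-C5 drops to a single bond, and C2-C9 drops to a single bond. C6-C3 drops from a triple to a double bond. New in the product `C[C:6]1=[CH:3][C@@H:9]2[CH:2]=[C:5](c3ccccc3)[C@H:7]1C(=O)O2` is an all-carbon six-membered ring, bridged across C7 and C9 by the carbonyl carbon and the ring oxygen. C7 now bears C6 beside its hydrogen, C5 and the carbonyl carbon, and C9 now bears C3 beside its hydrogen, C2 and the ring oxygen.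

Both barriers are electronic energies in the gas phase, counted from the separated molecules, on geometries from B3LYP-D3(BJ)/def2-SVP. Between B3LYP/def2-SVP and B3LYP-D3(BJ)/def2-SVP this step's barrier moves by -8.7 kcal/mol: from 28.2 kcal/mol to 19.5 kcal/mol. Of its class 163 steps are computed alike: for them that move has a median of -9.9 kcal/mol, and eight of ten lie between -11.0 kcal/mol and -8.7 kcal/mol: this step lies at the upper edge of that span. For a next step of this class computed alike: add the class's median to the barrier at B3LYP/def2-SVP and allow for 1.2 kcal/mol: in eight of ten or more of these steps the sum lay that near the barrier at B3LYP-D3(BJ)/def2-SVP. On this step itself 28.2 kcal/mol with the median added gives 18.3 kcal/mol, 1.2 kcal/mol from the 19.5 kcal/mol at B3LYP-D3(BJ)/def2-SVP: within that allowance; with nothing added the two barriers lie 8.7 kcal/mol apart; this step is itself among the 163 steps counted.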